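A forecaster given this step could see the drawn structures and which bonds change, and it could see no energy and no distance. The step as drawn is `CC(C)(C)O[C@@:5](Oc1ccccc1)([N@H+:9](Cc1ccco1)[C@H]1CCCC[C@@]1(O)C#Cc1ccccc1)[O-:8].c1[nH:10][c:2](ccc1)=[O:4]>>c1cc(ccc1)O[C@@:5]([OH:8])([N:9](Cc1occc1)[C@H]1CCCC[C@]1(C#Cc1ccccc1)O)OC(C)(C)C.c1c[c:2]([OH:4])[n:10]cc1`. What happens here is a proton relay via 2-pyridone which converts a zwitterionic tetrahedral adduct into the neutral one.

On the left stand the substrate and the pyridone. In the substrate, the central carbon C5 carries a tert-butoxy group, a phenoxy group, the negatively charged O8 and the positively charged N9. N9 in turn carries H9, a furylmethyl group and a cyclohexane ring. That ring bears a hydroxy group and a phenylethynyl group on the carbon next to the one joined to N9. The pyridone has a ring of six atoms, with H10 on the ring nitrogen N10 and O4 on the neighbouring ring carbon C2. Two bonds form, O8-H10 and H9-O4, and two break, N9-H9 and N10-H10. H9 moves from N9 to O4, and H10 moves from N10 to O8. In the products neither O8 nor N9 bears a formal charge, and N10 bears no hydrogen.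

The forecaster pictured the pyridone as a bridge between the two charged sites. The forecaster reasoned that the separated charges on O8 and N9 should be poorly stabilised. It expected their neutralisation to release much energy. The forecaster judged the alkoxide at O8 to be the strongest base present. It thought the ammonium proton on N9 quite acidic. The forecaster argued that some driving force should be lost to the less favourable hydroxypyridine tautomer. It expected the barrier to be paid for mainly by reorganising the electronic structure of the pyridone. The forecaster reasoned that the alkoxide should pull strongly on H10, so N10-H10 should be clearly elongated at the saddle point. O4 was thought to be a much weaker base, so N9-H9 should be only modestly stretched at the transition state. The forecaster guessed a figure for the barrier and for each of these two lengths.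

The neural network potential OrbMol v2 provided coordinates and energies. Gas-phase electronic energy is meant, counted from the minimum on the reactant side, unless noted; at the start of the path the molecules lie together as a single complex. For the two sides of the step, the computation shows a reaction energy that comes to 0.7 kcal/mol between the path's two minima, with the products still together as one complex. At this level and between these minima, the step is less favourable than the forecaster's guess of a large energy release suggested. The saddle point then gives a barrier that comes to 7.3 kcal/mol. The blind forecast of 3.0 kcal/mol for the barrier lies 4.3 kcal/mol under the calculated value. The path was traced from one initial conformer.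

The geometry of that saddle point comes next, beginning with the two bonds that form. Wiberg bond orders are those of GFN2-xTB. On the two receiving oxygens, O8-H10 at the saddle point, 1.05 Å, is shorter than H9-O4, 1.33 Å. Those two distances compare with O8-H10 of length 0.99 Å at the path's end and an H9-O4 distance of 0.99 Å at the product end of the path. The optimised structure has O8-H10 with a bond order of 0.66 at the transition state and H9-O4 with a bond order of 0.33. The carbon-oxygen bonds at O8 and O4 come with C5-O8 with a bond order of 1.08 and O4-C2 with a bond order of 1.30. The bonds that break carry N9-H9 with a bond order of 0.55 and N10-H10 with a bond order of 0.20.

The proton on N9 shows N9-H9 of length 1.04 Å at the reactant end of the path and an N9-H9 distance of 1.19 Å in the transition structure. The forecast of 1.12 Å for N9-H9 is 0.07 Å shorter than the calculated value. The proton on N10 gives N10-H10 of length 1.04 Å at the start of the path and an N10-H10 distance of 1.53 Å at the saddle. For this bond, the forecast of 1.30 Å for N10-H10 is 0.23 Å shorter than the calculated value. The potential mimics ωB97M-V in def2-TZVPD. To match DFT on similar steps, the energy of the saddle point was lowered by three tenths of a kcal/mol.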